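`Brc1ccc(CC[S@H+:6][SiH2-:5])cc1>>Brc1ccc(CC[S:6][SiH3:5])cc1`

`COc1cccc(CC[S@@H+:6][SiH2-:5])c1>>COc1cccc(CC[S:6][SiH3:5])c1`

The two reactions shown share their class: either one, taken from left to right as drawn, is a shift of a hydrogen from sulfur to silicon in the Lewis adduct of a silylene with a single thiol molecule, the second half of the insertion into the S-H bond, computed in the gas phase.

Both the 4-bromophenyl member and the 3-methoxyphenyl member carry a benzene ring with a two-carbon chain that ends at S6, and S6 is bonded to Si5 on each side of the arrow. The left-hand side of each reaction is one neutral molecule with two formal charges: S6 is positive and holds three bonds, to the chain, to Si5 and to H6, while Si5 is negative and bears two hydrogens. The right-hand side of each reaction is again one molecule, now with no formal charge: S6 holds two bonds, to the chain and to Si5, and Si5 bears three hydrogens, the former H6 among them. The right-hand side has the Si5-H6 bond, which the left-hand side lacks, and the S6-H6 bond is gone. The changed group is the ring substituent. The 4-bromophenyl member has a bromine atom on the ring carbon para to the chain; the 3-methoxyphenyl member has a methoxy group on a ring carbon meta to the chain. On both sides of each reaction the group sits on the ring, away from the atoms whose bonds change: the ring carbon bearing the chain and the two chain carbons lie between the ring and S6.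

Reaction energies are ranked with their signs, the more negative being the lower, and not ranked at 1.0 kcal/mol or less apart; a reaction energy is, for both members, the difference between the reactant and the product, each at its lowest located minimum, left-hand side subtracted from right-hand side; reactants and products keep the structures optimised at B3LYP-D3(BJ)/def2-SVP, at whichever level their energy is computed; gas phase and electronic energy are common to the four reaction energies.

The 4-bromophenyl member's reaction energy at B3LYP-D3(BJ)/def2-SVP amounts to -45.2 kcal/mol, the 3-methoxyphenyl member's to -43.9 kcal/mol; the difference comes to 1.3 kcal/mol, and the lower value belongs to the 4-bromophenyl member.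

At B3LYP-D3(BJ)/def2-TZVP the 4-bromophenyl member shows a reaction energy of -45.0 kcal/mol, the 3-methoxyphenyl member one of -43.9 kcal/mol; the two differ by 1.1 kcal/mol, with the 4-bromophenyl member the lower.

The difference, the 3-methoxyphenyl member's reaction energy less the 4-bromophenyl member's, is itself a reaction energy: that of a formal exchange, the 3-methoxyphenyl member's reaction run forwards and the 4-bromophenyl member's run backwards.

Putting B3LYP-D3(BJ)/def2-TZVP in place of B3LYP-D3(BJ)/def2-SVP shifts the 4-bromophenyl member's reaction energy by +0.2 kcal/mol and the 3-methoxyphenyl member's by 0.0 kcal/mol; with its sign, the difference is +1.3 kcal/mol before and +1.1 kcal/mol after the change, 0.2 kcal/mol apart.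

From 117 reactions of this class 123 pairs were formed and counted: one reaction energy shifts by 0.2 kcal/mol and a pair's difference by 0.2 kcal/mol (median sizes); in eight pairs out of ten the difference changes by 0.5 kcal/mol at most; ranking is possible at B3LYP-D3(BJ)/def2-SVP for 60 pairs: at B3LYP-D3(BJ)/def2-TZVP the ranking comes out the same in 50, opposite in none, too close to call in 10; this pair was itself counted for the class.

In the case of one more pair from this class, estimate the difference at B3LYP-D3(BJ)/def2-TZVP by the one at B3LYP-D3(BJ)/def2-SVP; eight times out of ten the two lie within 0.5 kcal/mol; of the 60 ranked pairs the ranking survives in 50; in this class one reaction energy alone shifts no more than a difference changes: 0.2 kcal/mol against 0.2 kcal/mol in the median; whether either level is right in itself, these counts do not say.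

The rule, applied to this pair, misses by 0.2 kcal/mol, within the 0.5 kcal/mol allowed; the ranking is the same both times: the 4-bromophenyl member lies lower at B3LYP-D3(BJ)/def2-SVP and at B3LYP-D3(BJ)/def2-TZVP.

How often such an estimate holds was counted on some computed cases of the class; for further cases it may hold less often.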